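A: The forecaster's first thought on seeing the two structures was that one chain would react with itself.

B: Which chain? Draw the step.

A: The step: `CNC(=O)[C:8](/[CH:6]=[CH:9]/COC[CH:2]=[CH2:4])=[CH2:1]>>CNC(=O)[C:8]1=[CH:6][C@@H:9]2COC[C@H:2]2[CH2:4][CH2:1]1`.

B: What class is that?

A: The step drawn here, read from left to right, is an intramolecular Diels-Alder reaction.

B: Read the structures for me, atom by atom.

A: The diene runs through C1, C8, C6 and C9, and the methylamide group stands on C8. A tether of a methylene, an oxygen and a methylene leads from C9 to C2, and C2 and C4 make up the vinyl group at its end.

B: What has to change, as drawn?

A: Two bonds form: C9-C2 forms and C1-C4 forms. C6-C8 rises to a double bond. C9-C6 drops to a single bond, C8-C1 drops to a single bond, and C2-C4 drops to a single bond. The product holds a six-membered carbon ring fused to a five-membered ring that contains the oxygen.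

B: What barrier did the forecaster have in mind, knowing only this?

A: The forecaster judged the amide on C8 too mild to activate the diene toward an unactivated vinyl group. It reasoned that the tether would help, and that a trans ring fusion would be tighter than a cis one. The forecaster concluded that the barrier should sit on the high side.

B: And the two forming bonds?

A: The forecaster expected them to differ in length. It reasoned that the tether would pull C9-C2 shorter, and it expected C1-C4 between the unconstrained ends to stay longer.

B: And the position of the saddle point along the path?

A: The forecaster concluded that the transition state would be central.

B: Now the calculation, with the geometry at the top of the climb.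

A: The optimised structure has a C9-C2 distance of 2.25 Å at the transition state. The forecast of 2.18 Å for C9-C2 came out 0.07 Å too short, which counts as a hit.

B: The other forming bond?

A: The same structure carries a C1-C4 distance of 2.29 Å, and the forecast of 2.28 Å for C1-C4 came out 0.01 Å too short, which counts as a hit.

B: Which of the two stretches further?

A: C1-C4 at the transition state, 2.29 Å, is longer than C9-C2, 2.25 Å. For comparison, the path ends with a C9-C2 distance of 1.53 Å at the product end of the path and a C1-C4 distance of 1.54 Å.

B: How high is the climb?

A: One convention comes first: unless something else is named, an energy here is an electronic energy at ωB97M-V/def2-TZVP on geometries from B3LYP-D3(BJ)/def2-SVP in the gas phase and a barrier is counted from the minimum at the reactant end of the path. The step then costs a barrier of 22.6 kcal/mol at ωB97M-V/def2-TZVP//B3LYP-D3(BJ)/def2-SVP in the gas phase, in electronic energy, above the minimum at the reactant end of the path. The blind forecast of 27.0 kcal/mol for the barrier in electronic energy above the minimum at the reactant end of the path at ωB97M-V/def2-TZVP//B3LYP-D3(BJ)/def2-SVP in the gas phase came out 4.4 kcal/mol too high.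

B: And the energy of the whole step?

A: The computed figure is a -39.9 kcal/mol reaction energy at ωB97M-V/def2-TZVP//B3LYP-D3(BJ)/def2-SVP in the gas phase, in electronic energy, between the minima at the two ends of the path.

B: Now the bonding. How far have the new bonds come?

A: For that question, the charges are IAO charges and the bond orders are of Wiberg's kind, in the IAO basis, at B3LYP-D3(BJ)/def2-SVP. The bond order of C9-C2 at the transition state, 0.29, and that of C1-C4, 0.34, are about the same. C9-C2 has covered 30% of the way to its product bond order at the transition state, and C1-C4 has covered 34% of the way to its product bond order. The two forming bonds have made 32% of their change in bond order on average.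

B: What about the bonds of the diene and the vinyl group?

A: In the diene the saddle point has a C6-C8 bond order of 1.31, a C9-C6 bond order of 1.52 and a C8-C1 bond order of 1.50. The vinyl group shows a C2-C4 bond order of 1.56.

B: And the charges at the two vinyl carbons?

A: On the reactant side the calculation has C2 with a charge of -0.14 e at the reactant end of the path and C4 with a charge of -0.28 e. The saddle point carries C2 with a charge of -0.13 e at the transition state and C4 with a charge of -0.29 e.

B: Do the two new bonds keep pace along the path?

A: Along the path C1-C4 and C9-C2 change together, and along the path the bonds change in one stage. At the transition state, C1-C4 and C9-C2 are about equally far along. The calculation assigns a synchronicity of 0.94 at the transition state.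

B: So where does the saddle point sit?

A: The blind forecast that the transition state would be central does not hold: the saddle point is early.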